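The question is which bonds change in the step `N#CCC[S:8][O:6][CH2:9][C:2]#[CH:5]>>N#CCC[S@:8]([CH:5]=[C:2]=[CH2:9])=[O:6]`, and what the calculation gives for it. S8 bears O6 and a chain of two methylene groups that ends in a cyano group; O6 bears the methylene carbon C9, C9 is bonded to the alkyne carbon C2, and C2 is triply bonded to the terminal carbon C5, which carries one hydrogen. The step drawn here, read from left to right, is a [2,3]-sigmatropic rearrangement of a propargylic sulfenate to an allenyl sulfoxide. On the reactant side sulfur is divalent, and O6 is the bridge between S8 and C9. On the product side S8 is a sulfoxide sulfur, drawn with a defined configuration, and it carries the allenyl group, in which C5 bears one hydrogen and C9 is a terminal methylene end. The new bond is C5-S8, and C9-O6 is gone. C2-C9 rises to a double bond, O6-S8 rises to a double bond, and C5-C2, triple in the reactant, is double in the product. At the transition state the reacting atoms form a ring of five atoms.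

Only the level of the energy changes: the geometries are those of B3LYP-D3(BJ)/def2-SVP; each reaction energy is taken between the reactant and the product, each at its lowest located minimum; electronic energies in the gas phase are used throughout. From B3LYP-D3(BJ)/def2-SVP to B3LYP-D3(BJ)/def2-TZVP this step's reaction energy goes from 4.4 kcal/mol to -7.9 kcal/mol: the reaction energy shifts by -12.3 kcal/mol; the reaction energy's sign turns between the two levels. Over 89 counted steps of this class, shifts run from -12.8 kcal/mol to -11.3 kcal/mol in eight cases of ten, with a median of -11.8 kcal/mol; this step is among those counted and lies inside that span. As to a further step of the class, take 11.8 kcal/mol off the value at B3LYP-D3(BJ)/def2-SVP, and the result estimates its reaction energy at B3LYP-D3(BJ)/def2-TZVP, usually to within 1.0 kcal/mol (how far the span above reaches from its median); such a margin covers the move from one level to the other and says nothing of the error left at the second. On this step: 4.4 kcal/mol less 11.8 kcal/mol gives -7.4 kcal/mol; the calculation at B3LYP-D3(BJ)/def2-TZVP has -7.9 kcal/mol, a gap of 0.5 kcal/mol, inside the margin.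

How often such an estimate holds was counted on some computed cases of the class; for further cases it may hold less often.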